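`C/[C:1](N)=[C:9](N)\[C:8](C)=[N:3]\N`

Which bonds have to be made and broken among the labelled atoms C1, C9, C8 and N3 in `C/[C:1](N)=[C:9](N)\[C:8](C)=[N:3]\N>>C[C@@:1]1(N)[N:3](N)[C:8](C)=[C:9]1N`?

The steps of its class are taken from two public data sets and computed anew: those in which the same pattern of bonds between the same elements forms, breaks and changes in order.

Which bond is new? It is C1-N3, a carbon-nitrogen single bond that joins the two ends of a chain of four atoms. Nothing breaks outright, and the other three bonds that change all stay in place with a new order.

What happens to those three? C9-C1 drops to a single bond, C9-C8 rises to a double bond, and C8-N3 drops to a single bond.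

What is the reactant? It is an open chain with no ring and no formal charge. Its drawn bonds run in sequence: a carbon-carbon double bond between C1 and C9, a single bond between C9 and C8, and a carbon-nitrogen double bond between C8 and N3.

What sits on these atoms? C1 carries a methyl group and an amino group. C9 carries an amino group, C8 carries a methyl group, and N3 carries an amino group through a nitrogen-nitrogen bond. No hydrogen stands directly on any of the four chain atoms, and none changes its place in the step.

What is new in the product? The molecule `C[C:8]1=[C:9](N)[C@:1](C)(N)[N:3]1N` holds a ring of four atoms, three carbons and one nitrogen, and it is also free of formal charges. C1 is now a saturated ring carbon with four different neighbours: its methyl group, its amino group, N3 and C9. N3 bears three single bonds, to C1, to C8 and to its amino group. The ring's one double bond lies between C8 and C9, which keep their methyl and amino groups.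

Counted from the minimum at the reactant end of the path: electronic energies, gas phase, geometries from B3LYP-D3(BJ)/def2-SVP throughout. The barrier of this step: 33.0 kcal/mol at B3LYP/def2-SVP; 32.9 kcal/mol at B3LYP-D3(BJ)/def2-SVP; the move, -0.1 kcal/mol. Of its class 261 steps are computed alike: for them that move has a median of -0.1 kcal/mol, and eight of ten lie between -0.7 kcal/mol and +0.4 kcal/mol: this step lies inside that span. A small median move, -0.1 kcal/mol: what counts on a next step of this class computed alike is the allowance, 0.6 kcal/mol around the barrier at B3LYP/def2-SVP with the median added: it held in eight of ten or more of these steps. For this step the sum is 32.9 kcal/mol and the barrier at B3LYP-D3(BJ)/def2-SVP 32.9 kcal/mol: 0.0 kcal/mol apart, within the allowance; without the median added the miss is 0.1 kcal/mol; this step is itself among the 261 steps counted.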